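`C1CC([CH2:8]/[CH:9]=[CH:3]\[CH:1]=[CH:6]/[CH:10]=[CH2:7])C1>>C1CC(/[CH:8]=[CH:9]/[CH:3]=[CH:1]\[CH:6]=[CH:10]/[CH3:7])C1`

`Clc1ccccc1[CH2:8]/[CH:9]=[CH:3]\[CH:1]=[CH:6]/[CH:10]=[CH2:7]>>Clc1ccccc1/[CH:8]=[CH:9]/[CH:3]=[CH:1]\[CH:6]=[CH:10]/[CH3:7]`

Each of the two reactions drawn here, read from left to right, is a [1,7]-sigmatropic hydrogen shift.

Common to the cyclobutyl member and the 2-chlorophenyl member is an open chain of seven carbons, running C8, C9, C3, C1, C6, C10, C7. In each reactant C8 is a saturated carbon bearing H8, C7 is a terminal methylene carbon, and the three double bonds of the triene are C9-C3, C1-C6 and C10-C7. In both reactions H8-C8 breaks and H8-C7 forms. Along the chain, C9-C3, C1-C6 and C10-C7 each drops to a single bond, while C8-C9, C3-C1 and C6-C10 each rises to a double bond. The one group that differs between the members sits on C8, an atom that loses a bond. The cyclobutyl group is a saturated ring of four carbons, attached through one of them. The 2-chlorophenyl group is a benzene ring, also attached through one ring carbon, with a chlorine atom on the neighbouring ring carbon. Each product is again a triene on the same seven carbons: C7 is now a methyl carbon holding the former H8, and C8 is a doubly bonded carbon that keeps its group.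

The two barriers have one kind of zero: the reactant at its lowest located minimum; at 1.0 kcal/mol or less a gap counts as too close to call; the energies in both media rest on the geometries optimised in the gas phase; the barriers are told in electronic energy, all of them at B3LYP-D3(BJ)/def2-SVP.

For the cyclobutyl member the barrier in the gas phase is 20.7 kcal/mol, for the 2-chlorophenyl member it is 18.8 kcal/mol; between the two lies a gap of 1.9 kcal/mol, the 2-chlorophenyl member being the lower.

In a conductor-like polarizable continuum model of acetonitrile one finds a barrier of 21.3 kcal/mol for the cyclobutyl member and of 19.7 kcal/mol for the 2-chlorophenyl member; between the two lies a gap of 1.6 kcal/mol, the 2-chlorophenyl member being the lower.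

The cyclobutyl member's barrier moves by +0.6 kcal/mol from the gas phase to the conductor-like model of acetonitrile, the 2-chlorophenyl member's by +0.9 kcal/mol; taken as the 2-chlorophenyl member's barrier less the cyclobutyl member's, the gap is -1.9 kcal/mol in the gas phase and -1.6 kcal/mol in the conductor-like model of acetonitrile, a move of 0.3 kcal/mol.

Taking the counted pairs of the class together, 164 pairs of 66 reactions, a barrier's move has a median size of 0.5 kcal/mol, a gap's move one of 0.1 kcal/mol, and eight of ten gaps move by no more than 0.5 kcal/mol; where the gap is called in the gas phase, in 102 pairs, the order holds in the conductor-like model of acetonitrile in 95, turns in none and is too close to call in 7; the count holds this pair too.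

When a further pair of the class is taken up, the gap in the conductor-like model of acetonitrile is usually found within 0.5 kcal/mol of the gap in the gas phase; a single barrier is another matter: its median move, 0.5 kcal/mol, is at least twice the gap's, 0.1 kcal/mol; these numbers are on the change of medium alone, not on how true the continuum model is.

This pair's own move of the gap, 0.3 kcal/mol, lies within the 0.5 kcal/mol of eight in ten; and the order stands: the lower barrier is the 2-chlorophenyl member's in the gas phase and in the conductor-like model of acetonitrile.

How often such an estimate holds was counted on some computed cases of the class; for further cases it may hold less often.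

The gas-phase barriers are better taken from ωB97M-V/def2-TZVP, which on the same geometries gives 26.9 kcal/mol for the cyclobutyl member and 26.0 kcal/mol for the 2-chlorophenyl member. By those values the two barriers are too close to rank. In acetonitrile, by the same solvent shifts as above, they become 27.5 kcal/mol for the cyclobutyl member and 26.9 kcal/mol for the 2-chlorophenyl member, so there the two barriers are too close to rank.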